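Bond changes to work through in `CC(=O)[N-:5][N+:4](C)=[CH2:6].N#CC[CH:1]=[CH2:9]>>CC(=O)[N:5]1[N:4](C)[CH2:6][C@@H:1](CC#N)[CH2:9]1`: C6-C1 forms, N5-C9 forms, C6-N4 drops to a single bond, and C1-C9 drops to a single bond. The step drawn here, read from left to right, is a 1,3-dipolar cycloaddition of an azomethine imine to an alkene. The left side has two molecules. The azomethine imine `[CH2:6]=[N+:4](C)[N-:5]C(C)=O` is an open chain and neutral overall, with N4 standing between C6 and N5, a positive formal charge on N4 and a negative formal charge on N5. N5 carries an acetyl group, N4 carries a methyl group, and C6 is a methylene end with two hydrogens. The alkene `[CH2:9]=[CH:1]CC#N` has C9 as its methylene end, also with two hydrogens. C1 carries one hydrogen and a cyanomethyl group, whose methylene links C1 to the cyano group. The right side is a single molecule, `CC(=O)[N:5]1[CH2:9][C@H:1](CC#N)[CH2:6][N:4]1C`, a five-membered ring with two neighbouring nitrogens and no formal charges. Its ring atoms run N5, N4, C6, C1, C9 and back to N5. C1 is a stereocentre in this product, and the drawing gives it one configuration. By reaction energy is meant the difference between the separate, relaxed molecules of the two sides; one set of geometries, optimised at B3LYP-D3(BJ)/def2-SVP, serves both levels; the energies are electronic, in the gas phase. From B3LYP-D3(BJ)/def2-SVP to ωB97M-V/def2-TZVP this step's reaction energy goes from -47.6 kcal/mol to -48.8 kcal/mol; that is a shift of -1.2 kcal/mol. Within the class, over 238 counted steps, the median shift is -1.9 kcal/mol, with eight of ten between -2.9 kcal/mol and -0.7 kcal/mol; among those counted, this step lies inside that span. On a further step of the class, the reaction energy at ωB97M-V/def2-TZVP is estimated as the one at B3LYP-D3(BJ)/def2-SVP less 1.9 kcal/mol, give or take 1.2 kcal/mol, as far as that span reaches from the median; the margin tells how well the one level can stand in for the other in this class, not how accurate either is. Worked on this step, -47.6 kcal/mol less 1.9 kcal/mol makes -49.5 kcal/mol; the calculation at ωB97M-V/def2-TZVP has -48.8 kcal/mol, a gap of 0.7 kcal/mol, inside the margin.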